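Start with what you can read off the drawing, `C[C:4](=[O:5])[N:3](c1cccnc1)[SiH3:7]>>C/[C:4]([O:5][SiH3:7])=[N:3]\c1cccnc1`: N3 bears a silyl group, Si7, and a pyridine ring, and its neighbour C4 bears a methyl group and O5. The step drawn here, read from left to right, is a 1,3-shift of a silyl group from nitrogen to oxygen. What is the molecule on the left? It is an amide, with C4 as the carbonyl carbon, joined to O5 by a double bond and to N3 by a single bond. N3 has three neighbours: C4, Si7 and a carbon of the ring. The pyridine is a six-membered ring with one nitrogen. One ring carbon stands between that ring nitrogen and the ring carbon bonded to N3. And the molecule on the right? It is a silyl imidate, an isomer of the amide, in which O5 has two neighbours, C4 and Si7, and N3 has two, C4 and the ring carbon. Which bonds are new, and which are gone? Si7-O5 is the new bond, and Si7-N3 is lost. N3-C4 rises to a double bond. C4-O5 drops to a single bond. A reaction energy is the difference between the reactant and the product, each at its lowest located minimum; the geometries come from B3LYP-D3(BJ)/def2-SVP and stay the same at both levels; the comparison is of electronic energies in the gas phase. At M06-2X/def2-TZVP this step's reaction energy is -0.6 kcal/mol; at ωB97M-V/def2-TZVP it is 0.9 kcal/mol: the reaction energy shifts by +1.5 kcal/mol; the reaction energy's sign turns between the two levels. Within the class, over 198 counted steps, the shift has its median at +0.9 kcal/mol; +0.5 kcal/mol to +1.4 kcal/mol holds eight of ten; among those counted, this step lies over that span. As to a further step of the class, the reaction energy at ωB97M-V/def2-TZVP is estimated as the one at M06-2X/def2-TZVP plus 0.9 kcal/mol, give or take 0.5 kcal/mol, that span's farthest reach from its median; the margin tells how well the one level can stand in for the other in this class, not how accurate either is. Worked on this step, -0.6 kcal/mol plus 0.9 kcal/mol makes 0.3 kcal/mol; the calculation at ωB97M-V/def2-TZVP has 0.9 kcal/mol, a gap of 0.6 kcal/mol, outside the margin.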